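On the alkene `COC(=O)O[CH:3]=[CH2:8]`, C3 bears one hydrogen and the oxygen of a methyl carbonate group, while its neighbour C8 is a methylene end with two hydrogens; nitrous oxide, `[N-:9]=[N+:7]=[O:1]`, has no group beyond its three atoms, with O1 at one end, N9 at the other and N7 between them. The step as drawn is `[N-:9]=[N+:7]=[O:1].COC(=O)O[CH:3]=[CH2:8]>>COC(=O)O[C@H:3]1[N:9]=[N:7][O:1][CH2:8]1`. The step drawn here, read from left to right, is a 1,3-dipolar cycloaddition of nitrous oxide to an alkene. N7 carries a formal positive charge and N9 a formal negative charge; the product side shows neither charge. The product, `COC(=O)O[C@@H:3]1[CH2:8][O:1][N:7]=[N:9]1`, is one neutral molecule with a five-membered ring. O1-C8 is a new bond, joining the oxygen end of nitrous oxide to the methylene end of the alkene. N9-C3 is a new bond, joining the nitrogen end of nitrous oxide to the carbon that bears the carbonate oxygen. C8-C3 drops to a single bond, and O1-N7 drops to a single bond. No bond is gone. Taken from C3, the ring atoms run N9, N7, O1 and C8. In the product C3 is a stereocentre, its four substituents being hydrogen, the carbonate oxygen, N9 and C8. All energies are electronic energies in the gas phase; each reaction energy is taken between the separate, relaxed molecules of the two sides; one set of geometries, optimised at B3LYP-D3(BJ)/def2-SVP, serves both levels. From B3LYP/def2-SVP to B3LYP-D3(BJ)/def2-SVP this step's reaction energy goes from -1.8 kcal/mol to -5.4 kcal/mol, a shift of -3.6 kcal/mol. For this class (152 counted steps), the shift has its median at -5.1 kcal/mol; -6.3 kcal/mol to -3.9 kcal/mol holds eight of ten; this step is among those counted and lies over that span. For a further step in this class, the reaction energy at B3LYP-D3(BJ)/def2-SVP is estimated as the one at B3LYP/def2-SVP less 5.1 kcal/mol, allowing 1.2 kcal/mol (how far that span reaches from its median); that margin is on the change of level alone. This step by the rule: -1.8 kcal/mol less 5.1 kcal/mol comes to -6.9 kcal/mol; the calculation at B3LYP-D3(BJ)/def2-SVP has -5.4 kcal/mol; the two values lie 1.5 kcal/mol apart, outside the margin.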